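The bonds to be made and broken are read off the drawn reaction `CC(C)(C1OCCO1)[CH:3]=[O+:4][BH3-:5]>>CC(C)(C1OCCO1)[CH2:3][O:4][BH2:5]`: H5-C3 forms and B5-H5 breaks, as hydrogen H5 passes from boron to carbon. The reactant is the Lewis adduct of borane with an aldehyde, in which the aldehyde oxygen O4 is bonded to boron B5 and a double bond joins C3 and O4. As drawn, O4 carries a formal positive charge and B5 a formal negative charge, and B5 bears three hydrogens, H5 among them. C3, the formyl carbon, carries one hydrogen of its own and stands on a quaternary carbon. That quaternary carbon bears two methyl groups and a cyclic acetal group. The acetal group is a five-membered ring of two oxygen atoms and three carbon atoms, and the ring carbon between the two oxygens is the atom joined to the quaternary carbon. The product is an alkoxyborane with no formal charges: C3-O4 drops to a single bond, C3 now bears the former H5 beside its original hydrogen, and B5 is left with two hydrogens on oxygen O4.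

This reaction's class has a card (a summary in numbers, counted over reactions of one class), which rests on 44 reactions of our own computing; each is, as drawn, a hydride shift from boron to carbon in the Lewis adduct of a borane and a carbonyl compound; without exception they start from the adduct of formaldehyde, an aldehyde whose formyl group stands on a saturated carbon, methyl glyoxylate, or a ketone, and borane or dimethylborane, and have their barrier counted from that adduct, not from the free reactants. The setting: electronic energy, ωB97M-V/def2-TZVP//B3LYP-D3(BJ)/def2-SVP, the gas phase; a barrier is measured from the minimum at the reactant end of the path. On the card the middle eight tenths of the barriers run from 11.0 kcal/mol to 14.8 kcal/mol, around a median of 13.2 kcal/mol. The card checks itself: one member is left out and estimated by the median of the rest, and so each in turn; the mean miss is 1.1 kcal/mol, and for 82% of the members the estimate comes within two kcal/mol. Made without this reaction, the estimate is 13.2 kcal/mol. Calculated, this reaction's barrier is 13.3 kcal/mol. Held against the range that eight in ten of the card's barriers fill, this barrier lies inside it. At 0.1 kcal/mol too low, the estimate's miss is smaller than the card's mean error of 1.1 kcal/mol. At the saddle point, H5-C3 spans 1.95 Å to 2.12 Å over the card's middle eight tenths, is estimated at 2.06 Å and calculated at 2.11 Å; B5-H5 spans 1.24 Å to 1.26 Å over the card's middle eight tenths, is estimated at 1.24 Å and calculated at 1.24 Å.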